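Take the molecule on the left, `[H]/N=C(\C#N)[O:8][CH2:3][CH3:9]`, and read what sits around the atoms that react. You see an ethyl group on oxygen O8: C3 is its methylene carbon and C9 its methyl carbon. What stands on the other side of O8? A single carbon, and that carbon carries a cyano group and a double bond to a nitrogen with one hydrogen on it. The step as drawn is `[H]/N=C(\C#N)[O:8][CH2:3][CH3:9]>>[H]/N=C(\C#N)[O+:8]=[CH-:3].[CH4:9]`. What is called its class here: steps of two public data sets, computed anew, whose bonds form, break and change in order between the same elements and in the same pattern as this one's.

Now go through the named atoms one by one. C3 bears O8, C9 and two hydrogens, and H3 names the one of those two that moves. C9 bears C3 and three hydrogens, none of them labelled. O8 bears C3 and the carbon with the cyano group. The cyano group and the nitrogen are bystanders as drawn: none of their bonds changes.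

Which bonds do change, then? Two bonds break, C3-H3 and C9-C3, and one new bond forms, C9-H3. You can read that as H3 passing from C3 to C9, the very carbon that parts from C3. C3-O8 rises to a double bond. What does the saddle point look like? There, C3, H3 and C9 make a ring of three atoms, and C3-O8 lies outside that ring.

What comes out? Two molecules. One is methane, `[CH4:9]`, built from C9 and H3. The other is `[H]/N=C(\C#N)[O+:8]=[CH-:3]`, where O8 now bears a formal positive charge and C3 bears a formal negative charge and one hydrogen.

Electronic energies in the gas phase, barriers from the minimum at the reactant end of the path; both levels on geometries from B3LYP-D3(BJ)/def2-SVP. This step's barrier is 96.6 kcal/mol at M06-2X/def2-TZVP and 95.8 kcal/mol at ωB97M-V/def2-TZVP: it moves by -0.8 kcal/mol. Its class, 223 steps computed alike, has a median of -0.8 kcal/mol for that change, with eight of ten from -2.2 kcal/mol to -0.2 kcal/mol: this step lies inside that span. What to allow for on a next step of this class computed alike: 1.4 kcal/mol around the barrier at M06-2X/def2-TZVP with the class's median added, as in eight of ten or more of these steps. On this step itself 96.6 kcal/mol with the median added gives 95.8 kcal/mol, 0.0 kcal/mol from the 95.8 kcal/mol at ωB97M-V/def2-TZVP: within that allowance; without the median added the miss is 0.8 kcal/mol; this step is itself among the 223 steps counted.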